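`C/[CH:7]=[C:5](\CC#N)[O:4][B:9](C)C.[CH2:3]=[O:2]`

You start with the ring of six atoms in which the bonds change: C7, C5, O4, B9, O2 and C3, taken round the ring. Which molecules bring these atoms? Read the reaction as drawn: `C/[CH:7]=[C:5](\CC#N)[O:4][B:9](C)C.[CH2:3]=[O:2]>>C[C@H:7]([C:5](CC#N)=[O:4])[CH2:3][O:2][B:9](C)C`. As drawn, from left to right, this step is an aldol addition of a boron enolate to an aldehyde over a ring of six in which boron passes from the enolate's oxygen to the aldehyde's.

On the left you have two molecules. The enolate `C/[CH:7]=[C:5](\CC#N)[O:4][B:9](C)C` brings four of the ring atoms: C7 and C5 are joined by a double bond, and O4 stands on C5 and holds B9. The aldehyde `[CH2:3]=[O:2]`, which is formaldehyde, brings the other two, with C3 and O2 joined by a double bond. What sits on these atoms? C7 carries a methyl group, C5 a methylene end that bears the cyano group, B9 two methyl groups, and C3 two hydrogens.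

On the right you have one molecule, `C[B:9](C)[O:2][CH2:3][C@H:7](C)[C:5](=[O:4])CC#N`. What is new there? C7-C3 forms, and B9-O2 forms. What is gone? O4-B9 breaks. You can also read changes of drawn bond order: C5-O4 rises to a double bond, C7-C5 drops to a single bond, and O2-C3 drops to a single bond. In the product you find a ketone at C5, and B9 stands on O2 with its two methyl groups. C7 is now a stereocentre, drawn with one configuration.

Each reaction energy is the difference between the separate, relaxed molecules of the two sides: what the product side has, less what the reactant side has; everything here is at B3LYP-D3(BJ)/def2-SVP in the gas phase, the geometries and harmonic frequencies too; in this class two molecules become one. In electronic energy the reaction energy is -35.3 kcal/mol, with zero-point energy -30.5 kcal/mol: this step's correction comes to +4.8 kcal/mol. The correction is a change in zero-point energy, the energy that every vibration keeps even at absolute zero: where two molecules join, part of their translation and rotation turns into new vibrations, which add to the product side's zero-point energy. Over all 22,029 computed steps in which two molecules become one, whatever their class, none larger than 28 non-hydrogen atoms, the median of the corrections is +4.5 kcal/mol and four in five fall between +3.4 kcal/mol and +5.6 kcal/mol; for a similar step of a class not counted here: add 4.5 kcal/mol to its electronic reaction energy; margin 1.1 kcal/mol. That margin comes from the classes counted, most of them cycloadditions, and holds less often outside them. +4.2 kcal/mol is the median correction of 54 counted steps of this one class; four in five of them lie from +3.5 kcal/mol to +4.8 kcal/mol; this step lies at the upper end of that range. On a further step of the class the estimate of the reaction energy with zero-point energy is its electronic reaction energy plus 4.2 kcal/mol, give or take 0.7 kcal/mol, as far as that range reaches from the median; such a margin covers the correction alone and says nothing of how accurate either reaction energy is. For this step the coarser estimate is -30.8 kcal/mol, the computed value -30.5 kcal/mol: 0.3 kcal/mol away, inside the coarser rule's margin of 1.1 kcal/mol. By the class's median, -35.3 kcal/mol plus 4.2 kcal/mol, the estimate for this step is -31.1 kcal/mol: a gap of 0.6 kcal/mol to the computed -30.5 kcal/mol, inside the class's margin of 0.7 kcal/mol; here the coarser rule comes nearer.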